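`C[Si](C)(C)Oc1cc[c:6](-[c:5]2[n:1][o:4][c:3](=O)[o:7]2)cn1`

What happens to the atoms in this step, and how much of it can I read from the drawing alone?

Start with the groups at the reacting atoms: a pyridine carbon, C6, carries a heterocycle through C5, as the drawn reaction shows: `C[Si](C)(C)Oc1cc[c:6](-[c:5]2[n:1][o:4][c:3](=O)[o:7]2)cn1>>C[Si](C)(C)Oc1cc[c:6]([N:1]=[C:5]=[O:7])cn1.O=[C:3]=[O:4]`.

As drawn, from left to right, this step is a loss of carbon dioxide from a dioxazolone to an isocyanate (the Lossen type).

The reactant, `C[Si](C)(C)Oc1cc[c:6](-[c:5]2[n:1][o:4][c:3](=O)[o:7]2)cn1`, joins a pyridine ring to a five-membered dioxazolone ring. Look closely at the pyridine ring. One ring carbon separates C6 from the ring nitrogen, and the carbon para to C6 bears a trimethylsilyloxy group, which is attached to the ring through oxygen. In the dioxazolone ring, C3 is the carbonyl carbon, bonded to O4 and O7, and N1 is bonded to O4.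

The product side holds two separate molecules. One of them, `C[Si](C)(C)Oc1cc[c:6]([N:1]=[C:5]=[O:7])cn1`, is the isocyanate, in which C6 carries N1 and the chain runs on through C5 to O7. The other, `O=[C:3]=[O:4]`, is carbon dioxide, made of C3, O4 and the carbonyl oxygen that C3 carries in the reactant.

Now count the changes in the drawing. One bond is new: C6-N1 forms. Three bonds are gone: C6-C5 breaks, N1-O4 breaks and C3-O7 breaks. Two of the bonds that remain change as well: C5-O7 rises to a double bond, and O4-C3 rises to a double bond.

A reaction energy here is the product side's energy less the reactant side's, taken between the separate, relaxed molecules of the two sides; in this class one molecule becomes two; energies, geometries and harmonic frequencies alike come from B3LYP-D3(BJ)/def2-SVP, gas phase. This step's reaction energy is -39.5 kcal/mol in electronic energy and -42.2 kcal/mol with zero-point energy: a correction of -2.7 kcal/mol. Every vibration keeps some energy even at absolute zero, its zero-point energy; two molecules made from one have fewer vibrations together than the one had. For the 8,144 computed steps of whatever class in which one molecule becomes two, the largest with 24 non-hydrogen atoms, the middle one of the corrections is -3.8 kcal/mol; four in five stay between -5.0 kcal/mol and -2.4 kcal/mol; where no class is known, take 3.8 kcal/mol off the electronic reaction energy and keep a margin of 1.4 kcal/mol. Among 256 counted steps of this class the median correction is -2.6 kcal/mol; -2.8 kcal/mol to -2.5 kcal/mol holds four in five; the step told here stands inside that range. For a further step of the class: take 2.6 kcal/mol off its electronic reaction energy to obtain the one with zero-point energy; margin 0.2 kcal/mol (how far that range reaches from its median); the two margins come from how far the corrections scatter; the error of the level itself is in neither. Worked on this step, the rule by the count of molecules gives -43.3 kcal/mol; computed: -42.2 kcal/mol; 1.1 kcal/mol apart, inside the count's margin of 1.4 kcal/mol. Worked with the class's median, -39.5 kcal/mol less 2.6 kcal/mol comes to -42.1 kcal/mol, 0.1 kcal/mol from the computed -42.2 kcal/mol, inside the class's margin of 0.2 kcal/mol; of the two the class's rule lands nearer.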